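Here is the reaction, and you can start by reading the groups off its ring: `C[C:4](=O)[C@:8]1(C)[CH:5]=[CH:6][C:9](c2ccc(F)cc2)=[CH:2]1>>C[C:4](=O)[C@H:5]1[C:8](C)=[CH:2][C:9](c2ccc(F)cc2)=[CH:6]1`. As drawn, from left to right, this step is a [1,5]-sigmatropic shift of an acyl group around a cyclopentadiene ring. What sits on the reacting atoms? Take C8 in the reactant: it carries an acetyl group and a methyl group, and its other two bonds lie in the ring, to C5 and to C2. So C8 is a ring carbon with four carbon neighbours and no hydrogen, and it is a stereocentre as drawn. The ring has five carbons, running C8, C5, C6, C9, C2 and back to C8, and its two double bonds are C5-C6 and C9-C2. C5, C6 and C2 each bear one hydrogen. C9 bears a para-fluorophenyl group.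

What holds the acetyl group to the ring? One bond does, C4-C8, from its carbonyl carbon C4, which also bears the oxygen and the acetyl methyl. Which ring atom receives that group? It is C5, a direct neighbour of C8. C4-C8 breaks and C4-C5 forms. C5-C6 drops to a single bond, and C9-C2 drops to a single bond. C8-C2 rises to a double bond, and C6-C9 rises to a double bond.

What is new in the product? C5 now bears the acetyl group beside its hydrogen, and it is now the stereocentre as drawn. C8 bears the methyl group alone outside the ring, and the para-fluorophenyl group stays on C9.

On geometries from B3LYP-D3(BJ)/def2-SVP throughout: electronic energies in the gas phase, with barriers from the reactant at its lowest located minimum. The barrier of this step: 19.8 kcal/mol at M06-2X/def2-TZVP; 21.7 kcal/mol at ωB97M-V/def2-TZVP; the move, +1.9 kcal/mol. In its class, 60 steps computed alike, the same change comes to +1.5 kcal/mol in the median and to between +1.1 kcal/mol and +1.9 kcal/mol in eight of ten: this step lies at the upper edge of that span. For a next step of this class computed alike: add the class's median to the barrier at M06-2X/def2-TZVP and allow for 0.4 kcal/mol: so near the sum came to the barrier at ωB97M-V/def2-TZVP in eight of ten or more of these steps. On this step itself 19.8 kcal/mol with the median added gives 21.3 kcal/mol, 0.4 kcal/mol from the 21.7 kcal/mol at ωB97M-V/def2-TZVP: within that allowance.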